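In `Br[c:7]1[cH:3][cH:9][cH:6]o1` the bromine sits on C7, next to the ring oxygen, while the other carbon beside the oxygen, C6, carries only hydrogen. In `[CH2:8]=[C:5](F)C(=O)OC` the fluorine and the methyl ester group both stand on C5, and C8 is a plain methylene end. The step joins the two molecules: `Br[c:7]1o[cH:6][cH:9][cH:3]1.COC(=O)[C:5](F)=[CH2:8]>>COC(=O)[C@@:5]1(F)[C@H:6]2O[C@:7](Br)([CH:3]=[CH:9]2)[CH2:8]1`. C7-C8 forms and C6-C5 forms, so the product `COC(=O)[C@:5]1(F)[CH2:8][C@@:7]2(Br)[CH:3]=[CH:9][C@@H:6]1O2` holds a new six-membered carbon ring that the former furan oxygen bridges from C6 to C7. C3-C9 rises to a double bond, and C8-C5 drops to a single bond. At the saddle point the reacting atoms form a ring of six atoms, in the exo arrangement, with the ester carbonyl group s-cis to the reacting C8-C5 double bond.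

From the structures alone the forecaster reasoned that the furan would be a reluctant four-carbon partner, because its cyclic stabilisation should be given up on the way to the saddle point. It reasoned that the ester and the fluorine on C5 should pull electron density from the alkene and should temper the climb. For the reaction energy the forecaster argued that two sigma bonds replacing two pi bonds should release energy. It thought that the lost stabilisation of the furan and the bridged, quaternary framework should take back a part of that release.

A convention for the energies comes next: unless something else is named, an energy here is an electronic energy at ωB97M-V/def2-TZVP on geometries from B3LYP-D3(BJ)/def2-SVP in the gas phase, and a barrier is counted from the separated molecules. For the climb to the saddle point the calculation gives a barrier in electronic energy above the separated molecules at ωB97M-V/def2-TZVP//B3LYP-D3(BJ)/def2-SVP in the gas phase that comes to 19.8 kcal/mol. The blind forecast of 20.0 kcal/mol for the barrier in electronic energy above the separated molecules at ωB97M-V/def2-TZVP//B3LYP-D3(BJ)/def2-SVP in the gas phase lies 0.2 kcal/mol over the calculated value and counts as a hit. Across the whole step the computed balance is a reaction energy of -16.8 kcal/mol in electronic energy between the separate, relaxed molecules of the two sides at ωB97M-V/def2-TZVP//B3LYP-D3(BJ)/def2-SVP in the gas phase. On this second quantity, the blind forecast of -16.0 kcal/mol for the reaction energy in electronic energy between the separate, relaxed molecules of the two sides at ωB97M-V/def2-TZVP//B3LYP-D3(BJ)/def2-SVP in the gas phase lies 0.8 kcal/mol over the calculated value and counts as a hit.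

The same saddle point can also be referred to the complex that the two partners form, and this zero yields a barrier in electronic energy above the complex of the two partners at ωB97M-V/def2-TZVP//B3LYP-D3(BJ)/def2-SVP in the gas phase that comes to 24.9 kcal/mol. At the level of the geometry itself, counted from the complex of the two partners the barrier in electronic energy at B3LYP-D3(BJ)/def2-SVP in the gas phase is 7.3 kcal/mol higher than counted from the separated molecules. One caution: in a basis of this size each partner borrows the other's basis functions once the two are close, which lowers the complex and the transition state by a few kcal/mol against the separated molecules (basis-set superposition).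

The geometries can then be kept while the level is changed: the barrier in electronic energy above the separated molecules in the gas phase, always with the saddle point and the minima on both sides as optimised at B3LYP-D3(BJ)/def2-SVP, comes to 15.8 kcal/mol at B3LYP-D3(BJ)/def2-SVP, 23.9 kcal/mol at B3LYP/6-31G(d), 15.1 kcal/mol at B3LYP-D3(BJ)/6-31G(d) and 19.8 kcal/mol at ωB97M-V/def2-TZVP. For the first of the alternatives, set against B3LYP-D3(BJ)/def2-SVP, B3LYP/6-31G(d)//B3LYP-D3(BJ)/def2-SVP raises the barrier, counted from the separated molecules, by 8.1 kcal/mol, both in electronic energy in the gas phase. For the second, set against B3LYP-D3(BJ)/def2-SVP, B3LYP-D3(BJ)/6-31G(d)//B3LYP-D3(BJ)/def2-SVP moves the barrier, counted from the separated molecules, by 0.8 kcal/mol, which counts as about the same, both in electronic energy in the gas phase.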